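Let us put both on the whiteboard and take our time.

On the left we draw `O[c:3]1[n:12][cH:4][cH:6][nH:1]1>>[H]/[N:1]=[CH:6]\[CH:4]=[N+:12]=[C-:3]O`, and on the right `C1NN=[N:11][CH2:9][CH2:10]1>>C(NN=[N+:11]=[CH-:9])[CH3:10]`. How close do the barrier for opening the hydroxy imidazole ring and the barrier for opening the six-membered ring of three nitrogens with its hydrogen shift lie to each other, in electronic energy and again in the final free energy?

We begin on the left, with the first reaction. The reactant `O[c:3]1[n:12][cH:4][cH:6][nH:1]1` is an imidazole, a five-membered ring of three carbons and two nitrogens. C3 stands between the two nitrogens and bears a hydroxyl group. Going round from C3 we meet N12, which has no hydrogen, then C4 and C6, each with one hydrogen, then N1, which carries a hydrogen and is bonded back to C3. We find one cut in this drawing: C3-N1 breaks. The five ring atoms stay joined in one chain, and they rearrange their multiple bonds along it. C6-N1 rises to a double bond, and N1 becomes an imine nitrogen that still holds its hydrogen. C4-C6 drops to a single bond. N12-C4 rises to a double bond. At the saddle point the reacting atoms C3, N12, C4, C6 and N1 form a ring of five atoms. The product `[H]/[N:1]=[CH:6]\[CH:4]=[N+:12]=[C-:3]O` is an open chain that runs N1, C6, C4, N12, C3, with the hydroxyl group still on C3. N12 now has a double bond on either side and a formal positive charge, and C3, next to the oxygen, has a formal negative charge. What we have at the end and did not have at the start is an imine terminus and a cumulated unit with separated formal charges; what is gone is the ring.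

Now the right-hand side, the second reaction. The reactant `C1NN=[N:11][CH2:9][CH2:10]1` is a six-membered ring of three carbons and three nitrogens, with the nitrogens all in a row. Two of the nitrogens share a double bond, and N11 is the one of the pair that is bonded to carbon, namely to C9. The third nitrogen carries a hydrogen and is bonded to an unlabelled methylene group. C9 and C10 are methylene groups as well, and C10 links C9 to the unlabelled methylene. H9 is one of the two hydrogens on C9. Two bonds break and one forms. C9-C10 breaks, which opens the ring. C9-H9 breaks and C10-H9 forms: H9 moves from one carbon to its neighbour. At the saddle point C9, C10 and H9 make a ring of three atoms, and the fourth reacting atom, N11, stands outside it. C9-N11 rises to a double bond. The product `C(NN=[N+:11]=[CH-:9])[CH3:10]` is again an open chain. C10, now with three hydrogens, is the methyl part of an ethyl group on the nitrogen that carries a hydrogen. At the other terminus C9 keeps one hydrogen and takes a formal negative charge, while N11 has a formal positive charge and a double bond on either side.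

We step back and look at both drawings. Each reaction opens a ring by cutting one ring bond, and each gives a chain in which a positively charged nitrogen stands between two double bonds, next to a negatively charged carbon. The rings differ: five atoms on the left, six on the right. The cut on the left runs between carbon and nitrogen, the cut on the right between two carbons. The left-hand ring bears a hydroxyl group and has two ring carbons with one hydrogen each; the right-hand ring has three methylene groups and no oxygen at all. On the left every hydrogen stays on the atom that held it. Reading the two lists of bonds side by side, one or more of the bonds that form or break in the second reaction end at a hydrogen atom, in the first reaction none does; both start from one molecule and end as one.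

The level is ωB97M-V/def2-TZVP on geometries from B3LYP-D3(BJ)/def2-SVP in the gas phase throughout; each barrier is counted from the minimum at the reactant end of the path. Temperature 298.15 K; zero-point and thermal terms from a frequency calculation at B3LYP-D3(BJ)/def2-SVP. For the first reaction, in kcal/mol: 81.1 in electronic energy, 78.2 with zero-point energy, 78.3 as an enthalpy, 77.9 as a free energy (harmonic, 1 atm), 77.9 as a free energy (low modes after Grimme, 1 M). The barrier of the second reaction, kind by kind, in kcal/mol: 81.7 (electronic energy), 77.0 (with zero-point energy), 77.1 (enthalpy), 77.0 (free energy, harmonic, 1 atm), 76.9 (free energy, low modes after Grimme, 1 M). Moving the standard state from 1 atm to 1 M leaves both free-energy barriers as they are: in each reaction one species goes in and one saddle point comes out. Apart from the standard state, the last step moves the first reaction's barrier by about 0.0 and the second's by about 0.0 kcal/mol: the low modes' treatment after Grimme.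

Taking the opening of the hydroxy imidazole next to its relatives, the first reaction's zero-point step, -2.9 kcal/mol, lies between the first and the last tenth of the 206 reactions from one molecule with no hydrogen among the atoms whose bonds form or break, whose changing bonds close a ring of five: median -2.5, first and last tenth -4.4 and -0.4 kcal/mol. With the hydrogen H9 passing from C9 to C10, -4.7 kcal/mol is the second reaction's zero-point step; the 830 reactions from one molecule, where a hydrogen goes from carbon to carbon, have a median of -3.7, with the first tenth at -5.2 and the last at -2.7 kcal/mol: it lies between the two tenths. Side by side on the board, zero-point energy shifts the second reaction's barrier by -4.7 and the first reaction's by -2.9 kcal/mol; 1.8 kcal/mol lies between the two steps, and the lower one is the second reaction's. Counting the bonds to hydrogen off the drawings, we find four in the imidazole and seven in the six-membered ring. In the calculation, above 2,500 cm-1 the first reaction has four modes in the reactant and four at the saddle point, the second seven and six; in both the first count equals the number of bonds to hydrogen atoms. Of the seven on the right, C9-H9 is the one that breaks. Sorting the hydrogen stretches from everything else, the modes above 2,500 cm-1 move the first reaction's barrier by -0.8 and the second's by -4.1 kcal/mol: the second reaction's part is the lower by 3.3 kcal/mol; all other modes together move the first's by -2.1 and the second's by -0.6 kcal/mol. On our board, as in 79 of 100 pairs of this kind, the reaction with a hydrogen among the atoms whose bonds form or break has the lower zero-point step. In the second reaction the bond to hydrogen that is being broken has lost its stiff stretch at the saddle point: that motion has become the way over the barrier; half a quantum of a stretch near 3,000 cm-1, some 4 kcal/mol, is no longer there to be paid. For the imidazole opening and the hydrogen-shift opening, back at our opening question, the two barriers lie within 1.0 kcal/mol of each other at both ends of the series, in electronic energy and in free energy (low modes after Grimme, 1 M).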